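We begin at the reactant end of the path, and we write the whole step on the board, left side and right side: `COC(OC)[CH2:4][C:8][O:1]C>>COC(OC)/[CH:4]=[CH:8]/[O:1]C`. Let us read the left side slowly. C8 carries only two groups, the methoxy oxygen O1 and the neighbouring carbon C4, and it has no hydrogen at all. C4 carries two hydrogens, one of which we have named H4, and it is also joined to a carbon that bears two methoxy groups. That carbon with its two methoxy groups stands alike on both sides of the drawing, and so we can leave it aside for now.

Now the right side. C8 carries the former H4, and C4 and C8 are joined by a double bond. The step drawn here, read from left to right, is a 1,2-shift of hydrogen in a singlet carbene. So the drawing asks for three changes on the board: H4-C8 forms, H4-C4 breaks, and C4-C8 rises to a double bond.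

Before we put any numbers up, we agree on our terms. For everything that comes, unless something else is named, an energy here is an electronic energy at B3LYP-D3(BJ)/def2-SVP in the gas phase and a barrier is counted from the minimum at the reactant end of the path. Also, the bond orders are of Wiberg's kind, in the IAO basis.

Our eyes go to H4 and the two carbons that share it. In the calculation, at 1% of the stretch of the path in which the bonds change, the electronic energy at B3LYP-D3(BJ)/def2-SVP in the gas phase is 4.0 kcal/mol above the minimum at the reactant end of the path, with H4-C8 at 1.87 Å (bond order 0.07), H4-C4 at 1.12 Å (0.85).

We now walk on along the path, toward the saddle point. The path runs in one stage. Where does the transition state lie? 56% of the stretch of the path in which the bonds change lies before the transition state. And how far have the bonds come there? Judged by how far the bond changes have come at the transition state, 51% on average (under 40% early, over 60% late), the transition state is central; the per cent of the stretch says where it lies on the way, which is another measure.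

How high is that saddle point above our starting structure? The calculation gives a barrier of 21.1 kcal/mol at B3LYP-D3(BJ)/def2-SVP in the gas phase, in electronic energy, above the minimum at the reactant end of the path. Beside it on the board we write a barrier of 21.8 kcal/mol at ωB97M-V/def2-TZVP//B3LYP-D3(BJ)/def2-SVP in the gas phase, in electronic energy, above the minimum at the reactant end of the path.

We walk on over the top, and we keep our eyes on the same pair of bonds, H4-C8 and H4-C4. The computed path has it that at 75% of the stretch of the path in which the bonds change, the electronic energy at B3LYP-D3(BJ)/def2-SVP in the gas phase is 13.7 kcal/mol above the minimum at the reactant end of the path, with H4-C8 at 1.21 Å (bond order 0.73), H4-C4 at 1.54 Å (0.19).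

At 75% of that stretch the path is not yet at its end: the energy there lies 63.1 kcal/mol above the minimum at the product end of the path. The step as a whole comes with a reaction energy of -49.4 kcal/mol at B3LYP-D3(BJ)/def2-SVP in the gas phase, in electronic energy, between the minima at the two ends of the path.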